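In `C[C:3]1(C)[C:8](=O)[O:5][C@@H:6]1c1ccoc1` two methyl groups sit on C3, a carbonyl oxygen sits on C8, and C6 carries the ring oxygen O5 and a 3-furyl group. Read around the ring, the atoms run C3, C8, O5, C6 and back to C3. In `C[C:3]1(C)[C:8](=O)[O:5][C@H:6]1C(F)(F)F` the same ring carries a trifluoromethyl group on C6, and this is the one change. The step is drawn as `C[C:3]1(C)[C:8](=O)[O:5][C@@H:6]1c1ccoc1>>C[C:3](C)=[CH:6]c1ccoc1.O=[C:8]=[O:5]`. C3-C8 and C6-O5 break, C3-C6 rises to a double bond, and O5-C8 rises to a double bond in the carbon dioxide that departs. The varied group therefore stands directly on a reacting atom, the carbon whose bond to O5 breaks.

The forecaster reasoned that positive charge would build on C6 at the transition state. It expected the departing carboxylate fragment to carry the negative end. The forecaster argued that any group able to stabilize such a centre would reduce the barrier. It expected the 3-furyl group to delocalize that charge through its pi system and to conjugate with the forming double bond. The trifluoromethyl group should destabilize charge on the adjacent carbon and offer no pi stabilization. Its inductive pull was mistakenly thought by the forecaster to make the ring oxygen itself a poorer leaving end; that pull hinders cleavage by destabilizing positive charge on C6, not negative charge on the oxygen. The forecaster concluded that the 3-furyl member would have the lower barrier, and it guessed a figure for the gap between the two.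

Unless something else is named, an energy here is an electronic energy at ωB97M-V/def2-TZVP on geometries from B3LYP-D3(BJ)/def2-SVP in the gas phase, and a barrier is counted from the reactant at its lowest located minimum. The blind forecast that the 3-furyl member would have the lower barrier holds: the barrier in electronic energy above the reactant at its lowest located minimum at ωB97M-V/def2-TZVP//B3LYP-D3(BJ)/def2-SVP in the gas phase for the 3-furyl member, 39.4 kcal/mol, is lower than that for the trifluoromethyl member, 49.1 kcal/mol. On the size of the gap, the blind forecast of 8.0 kcal/mol for the gap by which the 3-furyl member would lie below the other, both barriers taken in electronic energy above the reactant at its lowest located minimum at ωB97M-V/def2-TZVP//B3LYP-D3(BJ)/def2-SVP in the gas phase, came out 1.7 kcal/mol too small, which counts as a hit. In the calculation, the barrier in electronic energy above the reactant at its lowest located minimum at ωB97M-V/def2-TZVP//B3LYP-D3(BJ)/def2-SVP in the gas phase of the trifluoromethyl member lies 9.7 kcal/mol above that of the 3-furyl member.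

The next question concerns C6-O5, the bond at the carbon that carries the varied group. For this bond, C6-O5 at the transition state of the 3-furyl member, 2.24 Å, is longer than that bond at the transition state of the trifluoromethyl member, 2.06 Å. The other breaking bond is C3-C8, and here C3-C8 at the transition state of the trifluoromethyl member, 1.84 Å, is longer than that bond at the transition state of the 3-furyl member, 1.72 Å. The bond orders are of Wiberg's kind, in the IAO basis, at B3LYP-D3(BJ)/def2-SVP. How far has each bond come in each member? In the optimised structures, C6-O5 is further along than C3-C8 at the transition state of the 3-furyl member, and at the transition state of the trifluoromethyl member, C6-O5 is further along than C3-C8. The mean share of their change in bond order that the two breaking bonds have made at the transition state of the 3-furyl member, 57%, and that at the transition state of the trifluoromethyl member, 60%, are about the same. On how evenly the two bonds change, the synchronicity at the transition state of the 3-furyl member, 0.56, is smaller than that at the transition state of the trifluoromethyl member, 0.79. Along the path, the transition state of the 3-furyl member is central, while the transition state of the trifluoromethyl member is late. At the end of the step, the reaction energy in electronic energy between the separate, relaxed molecules of the two sides at ωB97M-V/def2-TZVP//B3LYP-D3(BJ)/def2-SVP in the gas phase for the 3-furyl member, -9.3 kcal/mol, is higher than that for the trifluoromethyl member, -12.1 kcal/mol. For comparison, the barrier in electronic energy above the reactant at its lowest located minimum at B3LYP-D3(BJ)/def2-SVP in the gas phase for the trifluoromethyl member, 44.1 kcal/mol, is higher than that for the 3-furyl member, 32.6 kcal/mol. Which distance at the transition state goes with the barrier in this pair?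

In this pair the lower barrier in electronic energy above the reactant at its lowest located minimum at ωB97M-V/def2-TZVP//B3LYP-D3(BJ)/def2-SVP in the gas phase goes with the shorter C3-C8 distance at the transition state.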